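`[CH2:4]=[S+:2][O-:3].C[C:8](C)=[CH:5]C=O>>C[C:8]1(C)[O:3][S:2][CH2:4][C@@H:5]1C=O`

`[CH2:4]=[S+:2][O-:3].C[C:8](C)=[CH:5]C(F)F>>C[C:8]1(C)[O:3][S:2][CH2:4][C@H:5]1C(F)F`

The pair shown is made of two reactions of a single class: from left to right as drawn, a 1,3-dipolar cycloaddition of a sulfine (a thiocarbonyl oxide) to an alkene each time.

One swap between the two structures: the formyl member has a formyl group on C5, and the difluoromethyl member has a difluoromethyl group there. Left-hand side, both members: the sulfine, with its methylene carbon C4 double-bonded to S2 and S2 single-bonded to O3, a formal plus on S2 and a formal minus on O3, plus an alkene with a C5-C8 double bond. C8 bears two methyl groups; C5 bears one hydrogen and the changed group. Right-hand side, both members: one neutral molecule with a five-membered ring, running O3, S2, C4, C5, C8 and back to O3. New on the right: C4-C5 and O3-C8, two bonds the left-hand side lacks. C4-S2 drops to a single bond, C5-C8 drops to a single bond, and the formal charges on S2 and O3 are gone. The changed group sits directly on C5 on each side: on an alkene carbon on the left, on a ring carbon on the right. C5 is itself an end of both C4-C5 and C5-C8, so the group stands on an atom whose bonds change.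

At neither level is a structure relaxed again: reactants and products stand as optimised at B3LYP-D3(BJ)/def2-SVP; only the level changes; the reaction energies stay electronic and in the gas phase; reaction energies are ranked with their signs, the more negative being the lower, and not ranked at 1.0 kcal/mol or less apart; one definition serves both members: right-hand side less left-hand side, taken between the separate, relaxed molecules of the two sides.

The reaction energies at B3LYP-D3(BJ)/def2-SVP are -42.2 kcal/mol (the formyl member) and -48.8 kcal/mol (the difluoromethyl member); the two differ by 6.6 kcal/mol, with the difluoromethyl member the lower.

At ωB97M-V/def2-TZVP, -35.5 kcal/mol is computed as the reaction energy of the formyl member, -39.2 kcal/mol as that of the difluoromethyl member: a difference of 3.7 kcal/mol, and the difluoromethyl member lies lower.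

Subtracting the formyl member's reaction energy from the difluoromethyl member's gives the energy of a formal exchange: the difluoromethyl member's reaction forwards, the formyl member's backwards.

From B3LYP-D3(BJ)/def2-SVP to ωB97M-V/def2-TZVP, +6.7 kcal/mol is the shift of the formyl member's reaction energy and +9.6 kcal/mol that of the difluoromethyl member's: the difference goes from -6.6 kcal/mol to -3.7 kcal/mol, a change of 2.9 kcal/mol.

For 480 pairs from 376 reactions of the class, this change of level shifts a reaction energy by 8.2 kcal/mol and the difference within a pair by 0.8 kcal/mol, median sizes; in eight pairs out of ten the difference changes by at most 1.7 kcal/mol; of 374 pairs with a lower member at B3LYP-D3(BJ)/def2-SVP, that member is still the lower at ωB97M-V/def2-TZVP in 318, the other one in 3, and the call is too close in 53; this pair is part of that count.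

For one more pair from the class, carry the difference at B3LYP-D3(BJ)/def2-SVP over unchanged; eight times out of ten the difference at ωB97M-V/def2-TZVP lies within 1.7 kcal/mol of that; the lower member stays the lower in 318 of 374 pairs that can be ranked; for a single reaction energy the median shift is 8.2 kcal/mol, two times the difference's 0.8 kcal/mol or more; the accuracy of either level is not what these counts test.

For this pair the rule is off by 2.9 kcal/mol, a miss outside the 1.7 kcal/mol that covers eight pairs in ten; and the difluoromethyl member keeps the lower reaction energy from B3LYP-D3(BJ)/def2-SVP to ωB97M-V/def2-TZVP.

How often such an estimate holds was counted on some computed cases of the class; for further cases it may hold less often.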